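`[CH:1]#[N+:5][NH-:2].COB(OC)/[CH:6]=[CH:9]/C`

The ring of reacting atoms at the saddle point has five members: C1, N5 and N2 from one molecule, C6 and C9 from the other. The reaction as drawn is `[CH:1]#[N+:5][NH-:2].COB(OC)/[CH:6]=[CH:9]/C>>COB(OC)[C@@H:6]1[NH:2][N:5]=[CH:1][C@H:9]1C`.

Left molecule first: `[CH:1]#[N+:5][NH-:2]`. It is a chain of three heavy atoms and nothing else. C1 carries one hydrogen and a triple bond to N5. N5 carries the formal plus charge and a single bond to N2. N2 carries the formal minus charge and one hydrogen. Both ends of this chain bear hydrogen as their sole substituent.

Right molecule: `COB(OC)/[CH:6]=[CH:9]/C`. The double bond runs from C6 to C9, drawn trans. C6 holds one hydrogen and the boron of a dimethoxyboryl group, which puts a boron with two methoxy groups directly on a reacting carbon. C9 holds one hydrogen and a methyl group.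

Product: `COB(OC)[C@@H:6]1[NH:2][N:5]=[CH:1][C@H:9]1C`. This is a neutral five-membered ring with two adjacent nitrogens. Walking round it: C1, N5, N2, C6, C9, and back to C1.

As drawn, from left to right, this step is a 1,3-dipolar cycloaddition of a nitrile imine to an alkene.

Now the bookkeeping, atom by atom. Two bonds form: C1-C9 and N2-C6. C9-C6 drops to a single bond. C1-N5 drops to a double bond. N5-N2 is drawn single on both sides. Every ring atom stays attached to its old neighbours, and the two new bonds close the ring. The formal charges on N5 and N2 are gone in the drawn product.

Which end goes to which carbon, as drawn: the boron-bearing carbon C6 ends up bonded to the nitrogen N2, and the methyl-bearing carbon C9 ends up bonded to the carbon C1. In the ring, then, N2 keeps its hydrogen and sits next to the carbon with boron on it. C1 keeps its hydrogen and sits next to the carbon with the methyl group on it. C6 and C9 are neighbours in the ring, and both are drawn as stereocentres with a defined configuration. The two methoxy groups stay on boron throughout, and boron stays on C6.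

Energies are electronic, at B3LYP-D3(BJ)/def2-SVP in the gas phase, counted from the complex of the two partners; how far a bond has come means the share made of its change in Wiberg bond order between the path's two ends. The barrier comes to 10.0 kcal/mol, the reaction energy to -46.5 kcal/mol. At the saddle point C1-C9 measures 2.22 Å (bond order 0.29) and N2-C6 measures 2.57 Å (bond order 0.16). On the mean the two forming bonds have come 23% of their way at the saddle point; the 273 steps of its class computed alike show a median of 23%, eight of ten between 19% and 26%: this step lies inside that span. Halved at the median of their reaction energies, -56.0 kcal/mol, these steps show a median of 22% at the saddle points of the more downhill half and of 25% in the other half: in this class the bonds have come less far at the saddle points of the more downhill steps; this step is of the less downhill half. Its class beside two others computed alike, in the order of their median reaction energies; each gives that median and the median of how far the bonds have come at the saddle points: this step's class, 273 steps: -56.0 kcal/mol, 23%; a 4 pi electrocyclic ring closure of a pentadienyl cation, 43 steps: -19.5 kcal/mol, 29%; a [1,5]-sigmatropic hydrogen shift, 508 steps: -3.4 kcal/mol, 49%. Within 4 points of the median of this step's class: there lie eight of ten or more of its steps, and so much a next step of the class has to allow for; less far the more downhill that next step is.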